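Let us draw the hydrogen member on the board: `C/[N:9]=[CH:1]/C[O:4][C:6]#N>>C[N:9]([C:6]#N)[C@H:1]1C[O:4]1`. Beside it we write the reactant of the methyl member, `C/[N:9]=[C:1](\C)C[O:4][C:6]#N`. Reading along the chain, we see N9 carrying a methyl group and doubly bonded to C1. C1 is joined to a methylene carbon, that carbon is bonded to O4, and O4 bears the cyano group through C6. The one difference is the group on C1: a hydrogen in one member, a methyl group in the other. C1 is itself a reacting atom, and it gains a bond to O4 in this step. The drawing tells us what has to happen: N9-C6 forms, C1-O4 forms, O4-C6 breaks and C1-N9 drops to a single bond. In the product, C1, the methylene carbon and O4 close a three-membered ring. At the transition state the reacting atoms form a ring of four atoms.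

From the structures one would expect N9 to give electron density to C6, which should leave positive charge developing on C1. The forecaster reasoned that a methyl group on C1 would donate toward that charge. It reasoned that the same group would also help the small ring close. The forecaster thought that the new bond to oxygen would have to form past the methyl group. The forecaster judged that this drawback would weigh less than the two advantages. The forecaster concluded that the methyl member would have the lower barrier, and it guessed a figure for the gap.

The level is ωB97M-V/def2-TZVP//B3LYP-D3(BJ)/def2-SVP in the gas phase and the energies are given in electronic energy, unless something else is named; a barrier is counted from the minimum at the reactant end of the path. The blind forecast that the methyl member would have the lower barrier holds: the barrier in electronic energy above the minimum at the reactant end of the path at ωB97M-V/def2-TZVP//B3LYP-D3(BJ)/def2-SVP in the gas phase for the methyl member, 48.2 kcal/mol, is lower than that for the hydrogen member, 53.3 kcal/mol. On the size of the effect, the blind forecast of 1.5 kcal/mol for the gap by which the methyl member would lie below the other, both barriers taken in electronic energy above the minimum at the reactant end of the path at ωB97M-V/def2-TZVP//B3LYP-D3(BJ)/def2-SVP in the gas phase, came out 3.6 kcal/mol too small. Going from hydrogen to methyl on C1, the barrier in electronic energy above the minimum at the reactant end of the path at ωB97M-V/def2-TZVP//B3LYP-D3(BJ)/def2-SVP in the gas phase of the methyl member lies 5.1 kcal/mol below that of the hydrogen member.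

Let us now look at each transition state in turn. The bond orders are of Wiberg's kind, in the IAO basis and the charges are IAO charges, at B3LYP-D3(BJ)/def2-SVP. The group we changed sits on C1. The bond to ask about next is C1-O4, and we hold it against the two bonds at C6. At the transition state of the hydrogen member, C1-O4 is less advanced than N9-C6, and O4-C6 is further along than C1-O4 at the transition state of the hydrogen member. Over at the methyl member, N9-C6 is further along than C1-O4 at the transition state of the methyl member, and O4-C6 is further along than C1-O4 at the transition state of the methyl member. Between the two bonds at C6 in that member, N9-C6 and O4-C6 are about equally far along at the transition state of the methyl member.

Now we set the two members next to each other. The transition state is late in both members. Across the pair, the two members are about the same in the share of its change in bond order that N9-C6 has made, the share of its change in bond order that C1-O4 has made, the share of its change in bond order that O4-C6 has made, the charge on C6 and the charge on O4, all at the transition state. That leaves the charges on the atoms of the carbon-nitrogen double bond, and we begin with the atom that carries the change. The charge on C1 at the transition state of the methyl member, 0.27 e, is more positive than that at the transition state of the hydrogen member, 0.12 e. On N9 the optimised structures carry -0.03 e on N9 at the transition state of the hydrogen member and -0.05 e on N9 at the transition state of the methyl member.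

We move on to the end of the path, where the three-membered ring stands closed. For the step as a whole, the reaction energy in electronic energy between the minima at the two ends of the path at ωB97M-V/def2-TZVP//B3LYP-D3(BJ)/def2-SVP in the gas phase for the hydrogen member, 1.9 kcal/mol, is higher than that for the methyl member, 0.8 kcal/mol.

One more pair of numbers goes on the board, from the method that gave us the geometries. The hydrogen member there comes to a barrier of 51.0 kcal/mol in electronic energy above the minimum at the reactant end of the path at B3LYP-D3(BJ)/def2-SVP in the gas phase for the hydrogen member. The methyl member comes to a barrier of 46.2 kcal/mol in electronic energy above the minimum at the reactant end of the path at B3LYP-D3(BJ)/def2-SVP in the gas phase for the methyl member.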